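Let us start at the reactant end of the path, with every bond still as drawn. On the board we have `C=[CH:4][NH:5][C:3](C)(C)[NH2:2]`, plainly `C=CNC(C)(C)N`. C3 is the carbon in the middle: it carries two methyl groups and two nitrogens, the amino nitrogen N2 and the secondary nitrogen N5. N5 in turn is bonded to C4, the inner carbon of a vinyl group, and C4 carries the hydrogen H4.

Now the product side. We write `C=[C-:4][NH+:5]=[C:3](C)C` and `[NH3:2]`. The second of these is ammonia, made of N2, its two original hydrogens and H4. So we can read the bookkeeping straight from the drawings. N2-H4 forms. C4-H4 breaks, and C4 is left with a formal negative charge. C3-N2 breaks, which sets the ammonia free. C3-N5 rises to a double bond, and N5 then bears a formal positive charge.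

That leaves us with things the drawings cannot tell us. How does the hydrogen travel: does C4 let go of H4 while N2 takes it up, or is there a gap between the two events? Where on the path does the transition state lie? How high is the top?

Two conventions go on the corner of the board so that we all speak of the same things. For the bonds, by bond order is meant the Wiberg bond order in the IAO basis, by charge the IAO charge. For the energies, barriers are counted from the minimum at the reactant end of the path; unless something else is named they are given in electronic energy, in the gas phase, at B3LYP-D3(BJ)/def2-SVP.

We walk along the path and stop where H4 sits between its two partners. What we want to look at there is the pair of distances from H4 to C4 and to N2, and beside them the link from C3 to the departing nitrogen. In the calculation, 25% into the stretch of the path in which the bonds change, the electronic energy at B3LYP-D3(BJ)/def2-SVP in the gas phase stands at 51.1 kcal/mol above the minimum at the reactant end of the path; N2-H4 is 1.49 Å long (bond order 0.25), C4-H4 is 1.32 Å long (0.68), C3-N2 is 1.79 Å long (0.75).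

That brings us to the question on the hydrogen. On this the computed path is clear: along the path C4-H4 and N2-H4 change together.

Next we ask for the top. As for its place, the transition state lies at 49% of the stretch of the path in which the bonds change. For its height the computed profile shows a barrier of 67.6 kcal/mol in electronic energy above the minimum at the reactant end of the path at B3LYP-D3(BJ)/def2-SVP in the gas phase. A single-point energy on the same geometries yields a barrier of 69.8 kcal/mol in electronic energy above the minimum at the reactant end of the path at ωB97M-V/def2-TZVP//B3LYP-D3(BJ)/def2-SVP in the gas phase.

What remains is the product side of the top. There we look at the ammonia unit: how close H4 now stands to N2, how distant it is from C4, and what is left between C3 and N2. Beyond the saddle point, 74% into the stretch of the path in which the bonds change, the electronic energy at B3LYP-D3(BJ)/def2-SVP in the gas phase stands at 64.9 kcal/mol above the minimum at the reactant end of the path; N2-H4 is 1.04 Å long (bond order 0.80), C4-H4 is 1.99 Å long (0.12), C3-N2 is 2.21 Å long (0.20).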